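How does this step run: `C[C:2]#[CH:5].Brc1ccc([S:9][OH:1])cc1>>C[C:2](=[CH2:5])[S@@:9](c1ccc(Br)cc1)=[O:1]`?

Start with what the drawing shows. C2 carries a methyl group, C5 carries one hydrogen, and a triple bond joins the two carbons. S9 carries a bromophenyl ring and O1, and O1 carries H1. The step drawn here, read from left to right, is a syn addition of a sulfenic acid to an alkyne over five centres, giving the vinyl sulfoxide. Partner A is `[CH:5]#[C:2]C`, which bears C2 and C5, and partner B is `[OH:1][S:9]c1ccc(Br)cc1`, which bears O1, H1 and S9.

Now count the changes. Two bonds form, C5-H1 and C2-S9, and one breaks, O1-H1. As drawn, C5-C2 is a triple bond on the left and a double bond on the right, and S9-O1 goes from a single bond to a double bond. That leaves several open questions. What does the saddle point look like? Do the changes come in one stage or in two? Which partner gives up electrons? How high is the barrier, and where does the step end?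

Take the geometry. The optimised saddle point has lengths of 1.39 Å for C5-H1 and 2.45 Å for C2-S9 and 1.21 Å for O1-H1 at the transition state. The O1-H1 bond starts out with an O1-H1 distance of 0.98 Å at the reactant end of the path. To judge how far each bond has come, note that the charges are IAO charges and the bond orders are of Wiberg's kind, in the IAO basis, at B3LYP-D3(BJ)/def2-SVP. In these terms, on average the three forming and breaking bonds stand at 41% of their change in bond order at the transition state, and C5-H1, C2-S9 and O1-H1 are about equally far along at the transition state. The transition state is central. Along the path the bonds change in one stage, and along the path O1-H1 and C5-H1 change together.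

What moves at the saddle point? The calculation finds a single imaginary frequency of 1155i cm-1. C5-H1 makes up 50% of the stretching of the three forming and breaking bonds in the imaginary mode, and O1-H1 makes up 50% of the stretching of the three forming and breaking bonds in the imaginary mode.

Turn next to the electrons. Partner B has given up 0.08 e of charge at the transition state, and partner A has taken up 0.08 e of charge at the transition state. Look at sulfur in particular: S9 carries a charge of 0.41 e on S9 at the reactant end of the path and a charge of 0.62 e on S9 at the transition state. The frontier orbitals speak to the same question: the gap from the HOMO of partner A to the LUMO of partner B at B3LYP-D3(BJ)/def2-SVP, 6.4 eV, is smaller than the gap from the HOMO of partner B to the LUMO of partner A at B3LYP-D3(BJ)/def2-SVP, 7.3 eV.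

Now the energies, where here the level is ωB97M-V/def2-TZVP//B3LYP-D3(BJ)/def2-SVP in the gas phase, energies are told in electronic energy and a barrier is measured from the complex of the two partners, save where something else is named. The climb comes out as a barrier that comes to 21.0 kcal/mol above the complex of the two partners, in electronic energy at ωB97M-V/def2-TZVP//B3LYP-D3(BJ)/def2-SVP in the gas phase.

What does it cost to bend each partner into shape? The electronic distortion energy of partner B at B3LYP-D3(BJ)/def2-SVP in the gas phase, 24.0 kcal/mol, is larger than that of partner A, 17.5 kcal/mol. Against that cost stands an electronic interaction energy of -34.5 kcal/mol between the two distorted partners at the transition state at B3LYP-D3(BJ)/def2-SVP in the gas phase.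

And where does the step end? It closes with a reaction energy of -20.8 kcal/mol between the minima at the two ends of the path, in electronic energy at ωB97M-V/def2-TZVP//B3LYP-D3(BJ)/def2-SVP in the gas phase.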